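Take the bonds that have to be made and broken in `COc1ccccc1[S@@:8](=O)[O:6][CH2:1][CH:9]=[CH2:4]>>COc1ccccc1[S@:8](=O)([CH2:4][CH:9]=[CH2:1])=[O:6]`: C4-S8 forms and C1-O6 breaks. Where do you find them? Read the left side: S8 carries the methoxyphenyl ring and one oxygen drawn double, and O6 ties it to the allyl chain through C1. Read the right side: S8 now holds C4, the other end of that chain. What else has to change? C4-C9 drops to a single bond, C9-C1 rises to a double bond, and O6-S8 rises to a double bond. As drawn, from left to right, this step is a [2,3] rearrangement of an allyl sulfinate to an allyl sulfone. At the saddle point the reacting atoms S8, O6, C1, C9 and C4 form a ring of five atoms.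

That saddle point and the minima on both sides were optimised at B3LYP-D3(BJ)/def2-SVP in the gas phase, and every other level you will meet is a single point on those geometries. Two questions are open. How high is the barrier at each level? And how far does each number stand from the one at the geometry's own level? Unless something else is named, an energy here is an electronic energy at B3LYP-D3(BJ)/def2-SVP in the gas phase, and a barrier is counted from the reactant at its lowest located minimum.

Start at home, where the calculation arrives at a barrier of 34.9 kcal/mol in electronic energy above the reactant at its lowest located minimum at B3LYP-D3(BJ)/def2-SVP in the gas phase. What do the single points say? With the first of them you have a barrier of 34.1 kcal/mol in electronic energy above the reactant at its lowest located minimum at B3LYP/6-31G(d)//B3LYP-D3(BJ)/def2-SVP in the gas phase. The second brings a barrier of 32.5 kcal/mol in electronic energy above the reactant at its lowest located minimum at B3LYP-D3(BJ)/6-31G(d)//B3LYP-D3(BJ)/def2-SVP in the gas phase. The third gives you a barrier of 40.9 kcal/mol in electronic energy above the reactant at its lowest located minimum at M06-2X/6-31G(d)//B3LYP-D3(BJ)/def2-SVP in the gas phase. The fourth comes out with a barrier of 36.8 kcal/mol in electronic energy above the reactant at its lowest located minimum at M06-2X/def2-TZVP//B3LYP-D3(BJ)/def2-SVP in the gas phase. The row closes with a barrier of 36.5 kcal/mol in electronic energy above the reactant at its lowest located minimum at PBE0-D3(BJ)/def2-SVP//B3LYP-D3(BJ)/def2-SVP in the gas phase.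

Now look at the other end of the path. What separates the product from the reactant? At home you find a reaction energy of 1.7 kcal/mol in electronic energy between the reactant and the product, each at its lowest located minimum at B3LYP-D3(BJ)/def2-SVP in the gas phase. The single points, in the same order, start with a reaction energy of -0.7 kcal/mol in electronic energy between the reactant and the product, each at its lowest located minimum at B3LYP/6-31G(d)//B3LYP-D3(BJ)/def2-SVP in the gas phase. Then comes a reaction energy of -2.8 kcal/mol in electronic energy between the reactant and the product, each at its lowest located minimum at B3LYP-D3(BJ)/6-31G(d)//B3LYP-D3(BJ)/def2-SVP in the gas phase. Next you read a reaction energy of -1.1 kcal/mol in electronic energy between the reactant and the product, each at its lowest located minimum at M06-2X/6-31G(d)//B3LYP-D3(BJ)/def2-SVP in the gas phase. The fourth has a reaction energy of -10.1 kcal/mol in electronic energy between the reactant and the product, each at its lowest located minimum at M06-2X/def2-TZVP//B3LYP-D3(BJ)/def2-SVP in the gas phase. The fifth has a reaction energy of -2.0 kcal/mol in electronic energy between the reactant and the product, each at its lowest located minimum at PBE0-D3(BJ)/def2-SVP//B3LYP-D3(BJ)/def2-SVP in the gas phase.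

Back to the saddle point and the second question, level by level. From B3LYP-D3(BJ)/def2-SVP to B3LYP/6-31G(d)//B3LYP-D3(BJ)/def2-SVP the barrier, counted from the reactant at its lowest located minimum, moves by 0.8 kcal/mol, which counts as about the same; both barriers are in electronic energy in the gas phase. Next, from B3LYP-D3(BJ)/def2-SVP to B3LYP-D3(BJ)/6-31G(d)//B3LYP-D3(BJ)/def2-SVP the barrier, counted from the reactant at its lowest located minimum, falls by 2.4 kcal/mol; both barriers are in electronic energy in the gas phase. For the third single point, from B3LYP-D3(BJ)/def2-SVP to M06-2X/6-31G(d)//B3LYP-D3(BJ)/def2-SVP the barrier, counted from the reactant at its lowest located minimum, rises by 6.0 kcal/mol; both barriers are in electronic energy in the gas phase. For the fourth, from B3LYP-D3(BJ)/def2-SVP to M06-2X/def2-TZVP//B3LYP-D3(BJ)/def2-SVP the barrier, counted from the reactant at its lowest located minimum, rises by 1.9 kcal/mol; both barriers are in electronic energy in the gas phase. And for the fifth, from B3LYP-D3(BJ)/def2-SVP to PBE0-D3(BJ)/def2-SVP//B3LYP-D3(BJ)/def2-SVP the barrier, counted from the reactant at its lowest located minimum, rises by 1.6 kcal/mol; both barriers are in electronic energy in the gas phase.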